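Shown `c1c(c(cc([C@H]2[C:5](=[CH2:3])C(=O)N2c2cc(c(c(OC)c2)OC)OC)c1)O)OC.C[N:7]([CH2:2])C>>O=C1N(c2cc(OC)c(OC)c(c2)OC)[C@H]([C:5]1[CH2:3][CH2:2][N:7](C)C)c1ccc(c(c1)O)OC`, the forecaster thought of a strongly nucleophilic radical. What happens here is an attack of a carbon radical on the methylene end of an alkene that bears a carbonyl group. What can be read from the drawing alone? C3 is the methylene carbon of the double bond to C5, and C5 is a member of the four-membered ring, next to the carbonyl carbon. C2 is bonded to N7, which bears two methyl groups. One new bond is drawn, C3-C2. Two things have to be known: how high the barrier stands, and how long C3-C2 is at the transition state.

What argues for an easy addition? The forecaster reasoned that the nitrogen lone pair should feed the half-filled orbital at C2 and raise its energy. It judged the alkene to be a good acceptor, and it pictured C3 as open to attack. The forecaster expected this polar match to lower the barrier.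

What argues against a free ride? The forecaster assumed that the radical's own stabilisation would cost some driving force. It reasoned that the partners would give up part of their contact with the aryl rings at the approach geometry, and that this loss would have to be paid for. From these arguments the forecaster inferred a value for the barrier.

And the forming bond? The forecaster reasoned that the step should release energy and should have an early transition state. It argued that the polar assistance would push C3-C2 a little further out at that point.

Now the test of each claim, and the energies come before the geometry. For the energies, values are gas-phase electronic energy, counted from the two partners' complex. The coordinates and energies are those of OrbMol v2, a neural network potential. How high does the barrier lie? The computation finds a 5.7 kcal/mol barrier. The blind guess of 5.0 kcal/mol for the barrier came out 0.7 kcal/mol too low. The whole step carries a -16.2 kcal/mol reaction energy, between the path's two minima. The start is one located arrangement of the partners, in one conformer, which need not be the lowest.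

What do the bonds around the reacting centre do? The alkene bond has C3-C5 at 1.32 Å at the path's reactant end, C3-C5 measuring 1.34 Å at the saddle point and C3-C5 measuring 1.46 Å in the path's last minimum. The carbon-nitrogen bond of the radical has an N7-C2 separation of 1.37 Å at the path's start, N7-C2 measuring 1.36 Å in the transition state and N7-C2 measuring 1.44 Å at the end of the path.

That leaves the new bond, the one length on which a figure was staked. The optimised product has C3-C2 at 1.55 Å at the path's end. The saddle point has C3-C2 measuring 2.41 Å in the transition state. The guess of 2.33 Å for C3-C2 ended up 0.08 Å too short. The potential was trained to match ωB97M-V with def2-TZVPD.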